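Drawn as `COc1cccc([C:2]#[N+:7][CH-:5][C:4](C)=[CH2:6])c1>>COc1cccc([C:2]2=[N:7][CH:5]=[C:4](C)[CH2:6]2)c1`, the substrate carries at C2 a benzene ring with a methoxy group in the meta position. C2 is triply bonded to N7, which bears a formal positive charge. Next along the chain stands C5, which has one hydrogen and a formal negative charge. C4 bears a methyl group and a double bond to the terminal methylene carbon C6. C2-C6 forms and joins the two ends of this chain. C5-C4 rises to a double bond, C2-N7 drops to a double bond, and C4-C6 drops to a single bond. The product contains a five-membered ring with one nitrogen.

The step drawn here, read from left to right, is a 1,5-electrocyclisation of a C-vinyl nitrile ylide.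

How high is the barrier of this step? And how far does that number move with the kind of energy, the level of theory and the medium?

Energies are given in electronic energy at ωB97M-V/def2-TZVP//B3LYP-D3(BJ)/def2-SVP in the gas phase, unless something else is named, and a barrier is counted from the reactant at its lowest located minimum. The calculation finds a barrier in electronic energy above the reactant at its lowest located minimum at ωB97M-V/def2-TZVP//B3LYP-D3(BJ)/def2-SVP in the gas phase that comes to 10.1 kcal/mol. Zero-point energy enters next, with a barrier in electronic energy with zero-point energy above the reactant at its lowest located minimum at ωB97M-V/def2-TZVP//B3LYP-D3(BJ)/def2-SVP in the gas phase that comes to 9.7 kcal/mol. The enthalpy gives a barrier in enthalpy above the reactant at its lowest located minimum at ωB97M-V/def2-TZVP//B3LYP-D3(BJ)/def2-SVP in the gas phase that comes to 9.2 kcal/mol.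

The free energy of activation is the difference in Gibbs free energy between the saddle point and the reactant, and it carries thermal and entropic terms beside the electronic energy. The harmonic treatment gives a barrier in free energy (harmonic, 1 atm) above the reactant at its lowest located minimum at ωB97M-V/def2-TZVP//B3LYP-D3(BJ)/def2-SVP in the gas phase that comes to 11.3 kcal/mol. For the other standard state, the harmonic treatment gives a barrier in free energy (harmonic, 1 M) above the reactant at its lowest located minimum at ωB97M-V/def2-TZVP//B3LYP-D3(BJ)/def2-SVP in the gas phase that comes to 11.3 kcal/mol. The treatment of the low modes brings a barrier in free energy (low modes after Grimme, 1 atm) above the reactant at its lowest located minimum at ωB97M-V/def2-TZVP//B3LYP-D3(BJ)/def2-SVP in the gas phase that comes to 10.5 kcal/mol. With this low-mode treatment and the other standard state, the free energy comes out as a barrier in free energy (low modes after Grimme, 1 M) above the reactant at its lowest located minimum at ωB97M-V/def2-TZVP//B3LYP-D3(BJ)/def2-SVP in the gas phase that comes to 10.5 kcal/mol.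

The same geometries serve for the other levels of theory. On the geometries optimised at B3LYP-D3(BJ)/def2-SVP, the saddle point's and those of the minima on both sides, the barrier in electronic energy above the reactant at its lowest located minimum in the gas phase comes to 12.2 kcal/mol at B3LYP-D3(BJ)/def2-SVP, 12.3 kcal/mol at B3LYP/6-31G(d), 12.5 kcal/mol at M06-2X/6-31G(d), 11.5 kcal/mol at PBE0-D3(BJ)/def2-SVP and 10.1 kcal/mol at ωB97M-V/def2-TZVP.

The medium is the final variable here. Going from the gas phase to the SMD (solvation model based on density) continuum model of acetonitrile at B3LYP-D3(BJ)/def2-SVP, in electronic energy, moves the barrier, counted from the reactant at its lowest located minimum, by 0.4 kcal/mol, which counts as about the same. Going from the gas phase to the SMD (solvation model based on density) continuum model of toluene at B3LYP-D3(BJ)/def2-SVP, in electronic energy, moves the barrier, counted from the reactant at its lowest located minimum, by 0.7 kcal/mol, which counts as about the same.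

Where does the step lead? The path has a reaction energy of -44.3 kcal/mol in electronic energy between the minima at the two ends of the path at B3LYP-D3(BJ)/def2-SVP in the gas phase. The step has a reaction energy of -51.6 kcal/mol in electronic energy between the minima at the two ends of the path at ωB97M-V/def2-TZVP//B3LYP-D3(BJ)/def2-SVP in the gas phase.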